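`[BH3-:6][NH3+:8].C[Si](C)(C)C[C:1](C)=[O:7]`

The bonds to make, H8-O7 and H6-C1, and the bonds to break, H8-N8 and B6-H6, stand in this reaction: `[BH3-:6][NH3+:8].C[Si](C)(C)C[C:1](C)=[O:7]>>[BH2:6][NH2:8].C[Si](C)(C)C[C@@H:1](C)[OH:7]`. As drawn, from left to right, this step is a transfer of two hydrogens from an amine borane to a carbonyl group. The amine borane has a single bond between B6 and N8, with a formal negative charge on B6 and a formal positive charge on N8. B6 carries three hydrogens, H6 among them, and N8 carries three, H8 among them. The other molecule is a ketone. Its carbonyl carbon C1 is double-bonded to O7 and also carries a methyl group and a methylene group, and that methylene group bears a trimethylsilyl group. H8 passes from N8 to O7, where it makes the hydroxyl group of the product alcohol. H6 passes from B6 to C1. C1-O7 drops to a single bond. C1 then has four different substituents: the former H6, O7, the methyl group and the methylene group, and the drawing gives it one configuration. In the other product, B6 and N8 each carry two hydrogens and neither carries a formal charge. All barriers rest on electronic energies from B3LYP-D3(BJ)/def2-SVP; barriers are heights above the separated molecules; the geometries are those optimised in the gas phase, and a solvent model enters by single-point energies on them. From the gas phase to a conductor-like polarizable continuum model of acetonitrile this step's barrier goes from 2.6 kcal/mol to 14.0 kcal/mol; that makes a shift of +11.4 kcal/mol. Among the steps counted for the class, 62 in all, the barrier shifts by a median of +9.6 kcal/mol, in eight of ten steps by +8.3 kcal/mol to +10.7 kcal/mol; this step belongs to those counted and lies above that span. If a further step of this class is in question, the class's rule gives that step's barrier in the conductor-like model of acetonitrile as the one in the gas phase plus 9.6 kcal/mol, in most cases within 1.3 kcal/mol, the farthest that the span runs from its median; the margin takes up the spread of the shift: how near a continuum model comes to a real solvent is another matter. Worked through for this step, 2.6 kcal/mol plus 9.6 kcal/mol equals 12.2 kcal/mol; computed in the conductor-like model of acetonitrile, the barrier is 14.0 kcal/mol, so that 1.8 kcal/mol lies between the two, outside the margin; with nothing added the gap would be 11.4 kcal/mol.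

How often such an estimate holds was counted on some computed cases of the class; for further cases it may hold less often.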